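I start with the drawing: `C[SiH:5](C)[C@H:2]1[CH:3]=[CH:8][CH:4]=[C:6]1c1ccoc1>>C[SiH:5](C)[C@@H:3]1[CH:2]=[C:6](c2ccoc2)[CH:4]=[CH:8]1`. The dimethylsilyl group sits on C2. C2 has two neighbours in the ring, C3 and C6. C6 carries the furyl group. C3 carries only a hydrogen. The ring has five carbons on both sides of the arrow.

As drawn, from left to right, this step is a [1,5]-sigmatropic shift of a silyl group around a cyclopentadiene ring.

I commit to the bond changes. Si5-C3 forms and Si5-C2 breaks. C2-C6 rises to a double bond, and C8-C4 rises to a double bond. C3-C8 drops to a single bond, and C4-C6 drops to a single bond. The furyl group stays on C6.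

Next I take what a blind forecaster reasoned from these structures. The forecaster pictured silicon bound partly to both C2 and C3 at the saddle point. It reasoned that silicon would bridge easily, being large and electropositive. For the end of the step, the forecaster reasoned from two effects. It thought the furyl group would conjugate less well on an internal diene carbon than on a terminal one. It reasoned that moving silicon away from the furyl-bearing C6 would bring some relief to the product. The forecaster concluded that the electronic cost would be the greater of the two and that the step would end uphill.

Now I need an energy. Energies are given in electronic energy at ωB97M-V/def2-TZVP//B3LYP-D3(BJ)/def2-SVP in the gas phase, unless something else is named, and a barrier is counted from the reactant at its lowest located minimum.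

How high is the saddle point? The calculation arrives at a barrier in electronic energy above the reactant at its lowest located minimum at ωB97M-V/def2-TZVP//B3LYP-D3(BJ)/def2-SVP in the gas phase that comes to 14.5 kcal/mol. The blind forecast of 16.0 kcal/mol for the barrier in electronic energy above the reactant at its lowest located minimum at ωB97M-V/def2-TZVP//B3LYP-D3(BJ)/def2-SVP in the gas phase was 1.5 kcal/mol too high, which counts as a hit.

Where else can the count start? The path itself yields a barrier in electronic energy above the minimum at the reactant end of the path at ωB97M-V/def2-TZVP//B3LYP-D3(BJ)/def2-SVP in the gas phase that comes to 13.2 kcal/mol.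

I keep the geometries and change the level. The barrier in electronic energy above the reactant at its lowest located minimum in the gas phase, always with the saddle point and the minima on both sides as optimised at B3LYP-D3(BJ)/def2-SVP, comes to 16.5 kcal/mol at B3LYP-D3(BJ)/def2-SVP, 16.3 kcal/mol at B3LYP-D3(BJ)/6-31G(d), 13.8 kcal/mol at M06-2X/def2-TZVP, 16.5 kcal/mol at ωB97X-D/6-311+G(d,p) and 14.5 kcal/mol at ωB97M-V/def2-TZVP.

I take the shifts one at a time. Going from B3LYP-D3(BJ)/def2-SVP to B3LYP-D3(BJ)/6-31G(d)//B3LYP-D3(BJ)/def2-SVP, in electronic energy in the gas phase, moves the barrier, counted from the reactant at its lowest located minimum, by 0.2 kcal/mol, which counts as about the same. Going from B3LYP-D3(BJ)/def2-SVP to ωB97X-D/6-311+G(d,p)//B3LYP-D3(BJ)/def2-SVP, in electronic energy in the gas phase, moves the barrier, counted from the reactant at its lowest located minimum, by 0.0 kcal/mol, which counts as about the same. Going from B3LYP-D3(BJ)/def2-SVP to M06-2X/def2-TZVP//B3LYP-D3(BJ)/def2-SVP, in electronic energy in the gas phase, lowers the barrier, counted from the reactant at its lowest located minimum, by 2.7 kcal/mol.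

Where does the step lead? The path ends with a 0.4 kcal/mol reaction energy in electronic energy between the minima at the two ends of the path at ωB97M-V/def2-TZVP//B3LYP-D3(BJ)/def2-SVP in the gas phase. Its geometry level gives a 0.9 kcal/mol reaction energy in electronic energy between the minima at the two ends of the path at B3LYP-D3(BJ)/def2-SVP in the gas phase. The separate molecules give a 1.1 kcal/mol reaction energy in electronic energy between the separate, relaxed molecules of the two sides at ωB97M-V/def2-TZVP//B3LYP-D3(BJ)/def2-SVP in the gas phase. The blind forecast of 0.5 kcal/mol for the reaction energy in electronic energy between the separate, relaxed molecules of the two sides at ωB97M-V/def2-TZVP//B3LYP-D3(BJ)/def2-SVP in the gas phase was 0.6 kcal/mol too low, which counts as a hit.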